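On seeing the structures, the forecaster thought of a three-atom dipole adding across an alkene in a single event. What do the drawings themselves say? Partner A is `[CH2:2]=[N+:6]=[N-:9]`, which bears C2, N6 and N9, and partner B is `[CH2:4]=[C:3](C)CC`, which bears C3 and C4. In the product a ring of five atoms is drawn, with the methyl and the ethyl group both on C3. C2-C4 forms and N9-C3 forms. C4 is the methylene end of the alkene, and C3 is the carbon that carries the two alkyl groups.

How long would the two new bonds be at the saddle point? The forecaster reasoned that the carbon end of the dipole is the more nucleophilic terminus and that the methylene end of the alkene is open to approach. It reasoned that the nitrogen end has to reach a carbon flanked by two alkyl groups. The alkyl groups were also expected to support positive character growing on that carbon. The forecaster concluded that the carbon-carbon contact should be the tighter of the two and that the nitrogen-carbon contact should be noticeably longer.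

How high would the climb be? The forecaster judged that a dialkyl alkene should react much like other simple alkenes with this dipole, and it guessed the barrier from that likeness. Where on the path would the saddle point lie? The forecaster argued that two sigma bonds replacing two pi bonds should release much energy. From that driving force it expected an early transition state with both forming bonds still long.

Now to what has to be known, one item at a time. Is there any stop along the way? In the calculation the path runs in one stage, and the reacting atoms form a ring of five atoms at the saddle point, which has a single imaginary frequency of 472i cm-1. What is the separation of the two carbons there? The optimised structure has a C2-C4 distance of 2.25 Å at the transition state. On this contact, the forecast of 2.22 Å for C2-C4 is 0.03 Å shorter than the calculated value and counts as a hit. And the nitrogen end? The same structure shows an N9-C3 distance of 2.32 Å. The forecast of 2.52 Å for N9-C3 is 0.20 Å longer than the calculated value. For scale, the ring once closed has a C2-C4 distance of 1.53 Å at the product end of the path and an N9-C3 distance of 1.51 Å.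

Distances alone do not tell how much bonding is in place, and a measure has to be fixed for that: charges are IAO charges and bond orders are Wiberg bond orders in the IAO basis, at B3LYP-D3(BJ)/def2-SVP. By that measure C2-C4 stands at 35% of its change in bond order at the transition state, and N9-C3 stands at 28% of its change in bond order. Over both, the two forming bonds have made 32% of their change in bond order on average. As to the place of the saddle point on the path, the blind forecast that the transition state would be early holds: the saddle point is early.

What does reaching this geometry cost each molecule? An energy needs its convention: unless something else is named, an energy here is an enthalpy at ωB97M-V/def2-TZVP on geometries from B3LYP-D3(BJ)/def2-SVP in the gas phase, and a barrier is counted from the complex of the two partners. Bending the dipole takes 19.1 kcal/mol of electronic energy to distort partner A into its transition-state shape at B3LYP-D3(BJ)/def2-SVP in the gas phase. The alkene needs 7.2 kcal/mol of electronic energy to distort partner B into its transition-state shape at B3LYP-D3(BJ)/def2-SVP in the gas phase. Against these stands an electronic interaction energy of -12.2 kcal/mol between the two distorted partners at the transition state at B3LYP-D3(BJ)/def2-SVP in the gas phase. What lies at the far end of the path? The ring closure comes with a reaction energy in enthalpy between the minima at the two ends of the path at ωB97M-V/def2-TZVP//B3LYP-D3(BJ)/def2-SVP in the gas phase that comes to -34.2 kcal/mol. There remains the height of the climb itself, for which the calculation gives a barrier in enthalpy above the complex of the two partners at ωB97M-V/def2-TZVP//B3LYP-D3(BJ)/def2-SVP in the gas phase that comes to 20.5 kcal/mol. Against that value, the blind forecast of 13.5 kcal/mol for the barrier in enthalpy above the complex of the two partners at ωB97M-V/def2-TZVP//B3LYP-D3(BJ)/def2-SVP in the gas phase lies 7.0 kcal/mol under the calculated value.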